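`C[CH:6]([CH3:3])[CH:4](N)[CH:9]=O`

Four atoms, C3, C4, C6 and C9, make up the ring in which the bonds change at the saddle point of `C[CH:6]([CH3:3])[CH:4](N)[CH:9]=O>>C/[CH:6]=[CH:4]\N.O=[CH:9][CH3:3]`. The steps of one class all share one pattern of changing bonds between the same elements; in this step a carbon-carbon bond forms, two carbon-carbon bonds break and a carbon-carbon single bond becomes a double bond; the members are steps that start from one molecule, taken from two public data sets and computed anew. For the class it counts which bonds change and which of them share an atom, nothing else in the molecule; no member has more than 10 non-hydrogen atoms. The single starting molecule, `C[CH:6]([CH3:3])[CH:4](N)[CH:9]=O`, is an alpha-amino aldehyde. C9 is the aldehyde carbon, with a double bond to oxygen, one hydrogen and a single bond to C4. C4 bears the amino group, one hydrogen and C6. C6 is a branch point: it carries one hydrogen and two methyl groups, and C3 is the carbon of the labelled one. Four bonds are involved. C4-C9 breaks, which parts the aldehyde carbon from the amino-bearing carbon. C6-C3 breaks, which parts the labelled methyl carbon from the branch point. C3-C9 forms, joining that methyl carbon to the aldehyde carbon. C4-C6 rises to a double bond. One molecule gives two: `[CH3:3][CH:9]=O` is acetaldehyde, in which C9 now bears C3 as its methyl group, and `C/[CH:6]=[CH:4]\N` is an enamine, with the amino group on C4 and the unlabelled methyl group on C6, drawn on the same side of the new double bond. One level throughout, B3LYP-D3(BJ)/def2-SVP, geometries and harmonic frequencies included; 298.15 K, an ideal gas at 1 atm; in this class one molecule passes through the saddle point; each barrier is taken from the minimum at the reactant end of the path. Zero-point energy, thermal enthalpy and entropy all change on the way up; the first two changes, and minus the temperature times the third, make the electronic barrier a free energy of activation. This step's barrier goes from 86.2 kcal/mol in electronic energy to 84.4 kcal/mol in free energy: by -1.8 kcal/mol. The class is counted over 406 steps: their median correction is -2.1 kcal/mol, and four in five of them fall between -3.5 kcal/mol and -1.0 kcal/mol; the step told here lies inside that range. On a further step of the class take 2.1 kcal/mol off the electronic barrier and keep a margin of 1.4 kcal/mol: that held in at least four of five counted steps. Tried on this step: 86.2 kcal/mol with 2.1 kcal/mol taken off comes to 84.1 kcal/mol; the calculation gives 84.4 kcal/mol: 0.3 kcal/mol off, inside the margin.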